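The forecaster could see the two drawn structures, the list of bonds that change, and the conditions under which the barrier was wanted; it could see no energy, no distance and no charge. The open chain is `C=[C:5](/[N:9]=[CH:2]\C)[NH:6]C` and the ring is `[CH2-][C:5]1=[N:9][C@H:2](C)[N@@H+:6]1C`. Anyone can read the essentials off these drawings. N6 carries a methyl group and a hydrogen and is attached to C5. C5 is attached to N9, and N9 is doubly bonded to C2, which bears a methyl group and a hydrogen. The bond N6-C2 forms, so a ring of four atoms closes, made up of N6, C5, N9 and C2. In the product as drawn, N6 keeps its hydrogen and carries a formal positive charge, and the methylene carbon outside the ring, attached to C5, carries a formal negative charge.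

The forecaster reasoned that a lone pair on N6 could reach C2 only along a poor line of approach within so small a ring. It thought that this lone pair would be shared with the neighbouring unsaturated carbon and should therefore attack weakly. The forecaster judged that C2 would be a weak partner for such an attack. It argued that separated charges in a four-membered ring, with no surrounding medium to steady them, should place the product high above the open chain. The forecaster inferred that the transition state should look like the product, with the ring close to shut. A high barrier and a forming bond somewhat stretched beyond an ordinary single bond were what it expected.

Turning to the calculation, the path has a single stage. The geometry of the saddle point has N6-C2 at 1.87 Å at the transition state. The closed ring has N6-C2 at 1.58 Å at the product end of the path. For the electronic description, the charges are IAO charges and the bond orders are of Wiberg's kind, in the IAO basis, at B3LYP-D3(BJ)/def2-SVP. The calculation gives N6-C2 with a bond order of 0.56 at the transition state, and N6-C2 has covered 66% of the way to its product bond order. Within the ring it also gives C5-N9 with a bond order of 1.29, N6-C5 with a bond order of 0.90 and C2-N9 with a bond order of 1.28. The charges on the two atoms that join can be followed along the path. For the attacking nitrogen the calculation gives -0.33 e on N6 at the reactant end of the path and -0.24 e on N6 at the transition state. For the attacked carbon it gives 0.06 e on C2 at the reactant end of the path and 0.19 e on C2 at the transition state.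

How high does the saddle point lie? As to the convention, what follows is electronic energy at ωB97M-V/def2-TZVP on geometries from B3LYP-D3(BJ)/def2-SVP in the gas phase wherever nothing else is named, with each barrier counted from the minimum at the reactant end of the path. The calculation gives a barrier of 51.3 kcal/mol in electronic energy above the minimum at the reactant end of the path at ωB97M-V/def2-TZVP//B3LYP-D3(BJ)/def2-SVP in the gas phase. How much this depends on the functional can be seen directly: the same saddle point gives a barrier in electronic energy above the minimum at the reactant end of the path in the gas phase of 52.6 kcal/mol at B3LYP-D3(BJ)/def2-SVP, 52.7 kcal/mol at M06-2X/def2-TZVP and 51.3 kcal/mol at ωB97M-V/def2-TZVP. For the closed ring the calculation gives a reaction energy of 42.8 kcal/mol in electronic energy between the minima at the two ends of the path at ωB97M-V/def2-TZVP//B3LYP-D3(BJ)/def2-SVP in the gas phase.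

The guesses can now be taken one at a time. On the height of the saddle point, the blind forecast of 45.0 kcal/mol for the barrier in electronic energy above the minimum at the reactant end of the path at ωB97M-V/def2-TZVP//B3LYP-D3(BJ)/def2-SVP in the gas phase came out 6.3 kcal/mol too low. On the forming bond, the blind forecast of 1.75 Å for N6-C2 at the transition state came out 0.12 Å too short, which counts as a hit. On the character of the saddle point, the blind forecast that the transition state would be late holds: this is a late transition state.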